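In the drawing `CCOC(=O)[C:6](/[CH:4]=[CH:9]\[CH:1]=[CH:5]\C)=[C:2]=O>>CCOC(=O)[C:6]1=[CH:4][CH:9]=[CH:1][C@@H:5](C)[C:2]1=O`, the ethyl ester group sits on C6, and C6 is the ketene carbon next to C2, which carries only its oxygen. At the other end of the chain, C5 bears a methyl group and one hydrogen. The carbons between, C4, C9 and C1, each carry a single hydrogen and no other group. The starting molecule is an open-chain ketene, with a diene running from C6 out to the methyl-bearing C5, and it has no ring. In the reaction the two ends of that chain meet: C2-C5 forms, a new carbon-carbon bond between the ketene's central carbon and the diene's end carbon. Along the chain the double bonds shift. C2-C6 drops to a single bond, C6-C4 rises to a double bond, C4-C9 drops to a single bond, C9-C1 rises to a double bond, and C1-C5 drops to a single bond. The product holds a new ring of six carbons with a ketone in it. C2 is now the ketone carbon, and C5 a saturated carbon bonded to it. For this reaction's class there is a card (a summary in numbers, counted over reactions of one class), made from 33 reactions that we computed ourselves; as drawn, each is a six-electron ring closure of a dienylketene to a cyclohexa-2,4-dienone; without exception they start from a dienylketene with an (E) methyl group on the diene's end carbon and a group on the ketene's outer carbon. Energies are electronic energies at ωB97M-V/def2-TZVP//B3LYP-D3(BJ)/def2-SVP in the gas phase; a barrier counts from the minimum at the reactant end of the path. The barriers on the card centre on a median of 8.9 kcal/mol and, for eight of ten, stay between 4.7 kcal/mol and 10.9 kcal/mol. As an estimate for a member left out, the median of the others has a mean absolute error of 1.6 kcal/mol; for 67% of the members it lies within two kcal/mol. Estimated from the other members alone, this reaction's barrier is 8.9 kcal/mol. This reaction's own calculation finds a barrier of 11.2 kcal/mol. Of the card's barriers eight in ten fill a range, and this one lies over its upper end. At 2.3 kcal/mol too low, the estimate's miss is larger than the card's mean error of 1.6 kcal/mol. At the saddle point, eight of ten of the card's reactions show C2-C5 at 2.16 Å to 2.32 Å; estimate 2.23 Å, calculation 2.16 Å.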